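What does the drawing itself give, before any number is admitted? Take the reaction alone: `[cH:1]1[c:5](c2c(nc1C(=O)O)cccc2NC(=O)c1ccc(C)cc1)[O:3][C:9](C)(C)[CH:2]=[CH2:4]>>O=C(Nc1c2[C:5]([C@@H:1]([CH2:4][CH:2]=[C:9](C)C)C(C(=O)O)=Nc2ccc1)=[O:3])c1ccc(cc1)C`

In the reactant, O3 links the ring carbon C5 to C9. C9 carries two methyl groups and a vinyl group made up of C2 and its terminal methylene, C4. C1 is the ring carbon beside C5 and bears a hydrogen. The other ring neighbour of C1 carries the carboxylic acid group and is bonded to the ring nitrogen. The remaining ring neighbour of C5 is a ring-fusion carbon, bonded in turn to the carbon that bears the amide nitrogen. Those are the groups on or next to the reacting atoms; what they do to the step remains an open question.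

In kind, the step is the Claisen rearrangement of an allyl aryl ether.

What must change? Comparing the two sides, C4-C1 forms and C9-O3 breaks. In the reactant, C4 and C1 are linked only through C2, C9, O3 and C5. O3-C5 turns into a double bond and C2-C9 turns into a double bond. C4-C2 falls to a single bond and C5-C1 turns into a single bond.

The drawing says nothing about the saddle point, so lengths have to be asked for. What does the bond that breaks measure on the reactant side? The optimised reactant has C9-O3 measuring 1.48 Å at the reactant end. And what does the new bond measure in the product? The product has a C4-C1 separation of 1.57 Å at the path's end. What separates these atom pairs at the saddle point? The computed structure shows C4-C1 measuring 2.28 Å and C9-O3 at 2.16 Å at the transition state.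

A distance alone leaves open how much bonding each contact carries. Here Wiberg bond orders were computed with GFN2-xTB. The two contacts show a bond order of 0.27 for C4-C1 at the transition state and a bond order of 0.24 for C9-O3. What about the bonds around C5 and C2, whose drawn orders differ between the two sides? Around C5, the calculation shows a bond order of 1.41 for O3-C5 and a bond order of 1.25 for C5-C1. Around C2, the same structure has a bond order of 1.38 for C2-C9 and a bond order of 1.54 for C4-C2.

Only now can the cost be asked about: what is the barrier, and where does the step finish? For the energies, gas-phase electronic energy is meant, measured from the path's first minimum, save where noted. A neural network potential named OrbMol v2 produced the geometries and energies. The climb comes out as a 24.1 kcal/mol barrier. The balance of the step is a -6.6 kcal/mol reaction energy between the path's two minima. The path began from one starting conformer. The potential was trained to match ωB97M-V with def2-TZVPD. To agree with DFT on steps of this kind, the energy of the saddle point was lowered by three tenths of a kcal/mol.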